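Picture what the forecaster had in front of it. It had the drawn structures, the list of bonds that change, and the method that was going to be used. It had no geometry of the saddle point and no energy of any kind. You are in the same position for the next minute, so look at the reactant `C=[CH:4][CH2:5][C:6](=O)[OH:1]` with me.

What has to happen between the two drawings? The hydroxyl oxygen O1 sits on the carboxyl carbon C6 in the reactant. In the products `O=[C:6]=[CH2:5]` and `C=[CH:4][OH:1]` it sits on C4. So C4-O1 forms, C6-O1 breaks and C5-C4 breaks. The four reacting atoms C4, C5, C6 and O1 make up a ring of four at the transition state. One molecule goes in and two come out.

How did the forecaster reason from there? The forecaster reasoned that a ring of four atoms would give the oxygen poor orbital overlap with both carbons. It thought that the neighbouring groups would do little to help a developing charge. The forecaster judged both products to be rich in energy, so it expected a reaction that costs a good deal of energy. From these points it expected a high barrier. It reasoned that a costly step of this kind should have a late transition state. The forecaster pictured the forming carbon-oxygen bond as somewhat longer than the breaking one, and it expected both to be well stretched.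

Now to the saddle point as the calculation has it. What do the distances look like? The calculation gives 1.62 Å for C4-O1 and 1.66 Å for C5-C4 and 2.21 Å for C6-O1 at the transition state. Distances alone do not tell you how much of each bond is there, and for that you need a convention: charges are IAO charges and bond orders are Wiberg bond orders in the IAO basis, at B3LYP-D3(BJ)/def2-SVP on the data set's geometries. With that in hand, the calculation gives a C4-O1 bond order of 0.68 at the transition state, a C5-C4 bond order of 0.76 and a C6-O1 bond order of 0.20. How far has each bond come? On the two carbon-oxygen bonds: C4-O1 stands at 62% of its change in bond order, and C6-O1 stands at 82% of its change in bond order. On the carbon-carbon bond: C5-C4 stands at 25% of its change in bond order. As an average, the three forming and breaking bonds have made 56% of their change in bond order on average. The ketene carbons deserve a glance as well, where the calculation gives a C5-C6 bond order of 1.21.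

Next you want the energies, and you need to know what they mean: unless something else is named, an energy here is an electronic energy at B3LYP-D3/TZVP in the gas phase, and a barrier is counted from the reactant as the data set optimised it on its own. The saddle point and the energies, at B3LYP-D3/TZVP, come from the RGD1 data set, which assigned the saddle point to this reaction with a trained classifier and reports no path followed from it at a DFT level; ours, on the data set's geometries, are the bond orders and charges, at B3LYP-D3(BJ)/def2-SVP. How high is the climb? The calculation gives a barrier in electronic energy at B3LYP-D3/TZVP in the gas phase (above the reactant as the data set optimised it on its own) that comes to 96.7 kcal/mol. And the two sides against each other? Here the calculation gives a 40.9 kcal/mol reaction energy in electronic energy at B3LYP-D3/TZVP in the gas phase (between the molecules of the two sides, each as the data set optimised it on its own). For the way back, from ketene and the enol, it gives a reverse barrier of 55.7 kcal/mol in electronic energy at B3LYP-D3/TZVP in the gas phase (above the separate products, each as the data set optimised it on its own).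

Now take the four items one at a time. On the barrier: the blind forecast of 72.0 kcal/mol for the barrier in electronic energy at B3LYP-D3/TZVP in the gas phase (above the reactant as the data set optimised it on its own) lies 24.7 kcal/mol under the calculated value. On the forming carbon-oxygen bond: the blind forecast of 1.90 Å for C4-O1 at the transition state is 0.28 Å longer than the calculated value. On the breaking carbon-oxygen bond: the forecast of 1.85 Å for C6-O1 is 0.36 Å shorter than the calculated value. On the position of the saddle point: the blind forecast that the transition state would be late does not hold: this is a central transition state.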